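`FC(F)(F)/[CH:9]=[CH:7]/[CH:4]=[CH2:3].O=C[CH:8]=[CH2:5]`

The question is what exchanging the trifluoromethyl group on C9 of the diene for a methoxymethyl group does to the barrier and the transition state of the cycloaddition.

The trifluoromethyl member is drawn as `FC(F)(F)/[CH:9]=[CH:7]/[CH:4]=[CH2:3].O=C[CH:8]=[CH2:5]>>O=C[C@@H:8]1[CH2:3][CH:4]=[CH:7][C@@H:9](C(F)(F)F)[CH2:5]1`. Its diene is `[CH2:3]=[CH:4]/[CH:7]=[CH:9]/C(F)(F)F`, and the group stands directly on C9, one end of the diene. The other end, C3, is a methylene end. The partner `[CH2:5]=[CH:8]C=O` carries an aldehyde group on C8, and its other alkene carbon, C5, is a methylene end. The methoxymethyl member has the diene `[CH2:3]=[CH:4]/[CH:7]=[CH:9]/COC`, where an oxygen stands one carbon away from C9. Each group therefore sits on an atom that receives a new bond.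

Two bonds form, C3-C8 and C9-C5. In the same step C4-C7 rises to a double bond, and C3-C4, C7-C9 and C8-C5 drop to a single bond. In both members the reacting atoms form a ring of six atoms at an exo transition state, with the aldehyde group s-cis to the C8-C5 double bond.

The forecaster reasoned that the reaction would be governed by donation from the diene's highest occupied orbital into the lowest unoccupied orbital of the partner. It expected the methoxymethyl group to raise that occupied orbital and to narrow the gap between the two orbitals. It expected the trifluoromethyl group on C9 to pull electron density out of the diene and to widen that gap. The forecaster concluded that the methoxymethyl member would have the lower barrier by a noticeable gap.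

Barriers are counted from the separated molecules; unless something else is named they are given in electronic energy, in the gas phase, at ωB97M-V/def2-TZVP//B3LYP-D3(BJ)/def2-SVP. On the direction of the effect, the blind forecast that the methoxymethyl member would have the lower barrier holds: the barrier in electronic energy above the separated molecules at ωB97M-V/def2-TZVP//B3LYP-D3(BJ)/def2-SVP in the gas phase for the methoxymethyl member, 16.7 kcal/mol, is lower than that for the trifluoromethyl member, 18.1 kcal/mol. The blind forecast of 3.0 kcal/mol for the gap by which the methoxymethyl member would lie below the other, both barriers taken in electronic energy above the separated molecules at ωB97M-V/def2-TZVP//B3LYP-D3(BJ)/def2-SVP in the gas phase, came out 1.6 kcal/mol too large, which counts as a hit. Written as a difference, the barrier in electronic energy above the separated molecules at ωB97M-V/def2-TZVP//B3LYP-D3(BJ)/def2-SVP in the gas phase of the methoxymethyl member lies 1.4 kcal/mol below that of the trifluoromethyl member.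

Charges are IAO charges and bond orders are Wiberg bond orders in the IAO basis, at B3LYP-D3(BJ)/def2-SVP. The changed group stands on C9. The next bond to ask about is C9-C5, and then C3-C8. In the calculation, C9-C5 at the transition state of the trifluoromethyl member, 2.11 Å, is shorter than C3-C8, 2.49 Å, and at the transition state of the trifluoromethyl member, C3-C8 is less advanced than C9-C5. Turning to the other member, C3-C8 at the transition state of the methoxymethyl member, 2.50 Å, is longer than C9-C5, 2.08 Å, and C9-C5 is further along than C3-C8 at the transition state of the methoxymethyl member. The two members are about the same in the C3-C8 distance, the C9-C5 distance, the charge on C3, the charge on C8 and the charge on C5, all at the transition state. As for the point on the path, the transition state is early in both members.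

The atom that carries the group remains to be examined. At C9, the charge on C9 at the transition state of the trifluoromethyl member, -0.16 e, is more negative than that at the transition state of the methoxymethyl member, -0.09 e.

The step ends in the rings `O=C[C@@H]1CC=C[C@@H](C(F)(F)F)C1` and `COC[C@H]1C=CC[C@H](C=O)C1`. For these two products, the reaction energy in electronic energy between the separate, relaxed molecules of the two sides at ωB97M-V/def2-TZVP//B3LYP-D3(BJ)/def2-SVP in the gas phase for the methoxymethyl member, -44.5 kcal/mol, is higher than that for the trifluoromethyl member, -47.4 kcal/mol.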